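Start with what stands at the reacting atoms in `[CH3:9][OH:4].C[C:7](Cc1ccccn1)=[O:6]>>[CH2:9]=[O:4].C[C@H:7](Cc1ccccn1)[OH:6]`. On the left, C9 is the carbon of methanol: it bears three hydrogens, H9 among them, and the hydroxyl group, whose oxygen is O4 and whose hydrogen is H4. C9 has no carbon neighbour. The second molecule is a ketone. Its carbonyl carbon C7 carries O6, a methyl group and a methylene group, and that methylene group links C7 to a pyridine ring at the ring carbon next to the ring nitrogen. The ring has six atoms, one of them nitrogen, and it is drawn the same on both sides. Neither C7 nor O6 bears a hydrogen on the left.

As drawn, from left to right, this step is an uncatalysed transfer of two hydrogens from an alcohol to a carbonyl group.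

H9 starts on C9 and ends on C7. H4 starts on O4 and ends on O6. So carbon hands its hydrogen to carbon, and oxygen hands its hydrogen to oxygen. Bond by bond, H9-C9 breaks and H9-C7 forms. Likewise O4-H4 breaks and H4-O6 forms. That makes two bonds that form and two that break. C9-O4 rises to a double bond, and C7-O6 drops to a single bond. None of the bonds of the methyl group, the methylene group or the pyridine ring changes.

New on the right are two molecules. One is formaldehyde, where C9 bears two hydrogens and a double bond to O4. The other is a secondary alcohol, where C7 bears the former H9 and a hydroxyl group made of O6 and the former H4, beside the methyl and methylene groups. C7 now has four different groups on it and is drawn as a defined stereocentre.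

Counted from the separated molecules; in this class two molecules meet at the saddle point; all at B3LYP-D3(BJ)/def2-SVP, geometries and harmonic frequencies too, as ideal gases at 298.15 K and 1 atm each. Added here are the changes in zero-point energy and thermal enthalpy and the entropy term, which is minus the temperature times the change in entropy. This reaction's barrier: 22.3 kcal/mol in electronic energy, 31.9 kcal/mol in free energy; the correction is +9.6 kcal/mol. Two molecules become one unit at the saddle point, so free motion turns into vibration: the entropy term alone comes to +13.2 kcal/mol. 91 reactions counted for the class: a median correction of +9.7 kcal/mol, four in five between +8.9 kcal/mol and +10.4 kcal/mol; here it lies inside that range. What to try on a further reaction of the class: add 9.7 kcal/mol, allow a margin of 0.8 kcal/mol; at least four cases in five stayed inside that. This reaction's own sum, 32.0 kcal/mol, misses the computed 31.9 kcal/mol by 0.1 kcal/mol: inside the margin.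

How often such an estimate holds was counted on some computed cases of the class; for further cases it may hold less often.

B3LYP-D3(BJ)/def2-SVP puts this step's electronic barrier too low: on the same geometries ωB97M-V/def2-TZVP gives 31.6 kcal/mol.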